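What can be read off the drawing, before any energy is asked for? The reactant is `O=[C:7]1[CH:2]=[C:4](F)[C@H:9]1Cl`, a four-membered ring of C7, C2, C4 and C9. C7 carries the carbonyl oxygen, C2 a hydrogen, C4 a fluorine, and C9 a chlorine and a hydrogen. C9 is bonded to both C4 and C7.

Which bonds have to change? One bond breaks, C7-C9, and the ring opens to a chain. C2-C4 drops to a single bond. C4-C9 rises to a double bond, and C7-C2 rises to a double bond, which leaves C7 with two double bonds, one to oxygen and one to C2. The two paths share this list of bonds.

What separates them, then? The geometry of the new alkene. The E-alkene path runs `O=[C:7]1[CH:2]=[C:4](F)[C@H:9]1Cl>>O=[C:7]=[CH:2]/[C:4](F)=[CH:9]\Cl`. The Z-alkene path runs `O=[C:7]1[CH:2]=[C:4](F)[C@H:9]1Cl>>O=[C:7]=[CH:2]/[C:4](F)=[CH:9]/Cl`.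

What would one expect from these structures alone, with no energy in hand? The forecaster reasoned that the two paths would differ in how C9 turns as the ring opens. The forecaster pictured the chlorine swinging outward on the Z-alkene path and inward on the E-alkene path. The forecaster thought that a halogen with lone pairs would act as a donor at the turning carbon. The forecaster argued that a donor should turn outward because inward rotation would press its lone pairs against the breaking bond. An inward chlorine should meet a second penalty in the tight space next to C7 and its oxygen. The forecaster expected that the Z-alkene path would have the lower barrier. The forecaster judged that the gap to the E-alkene path would come to a definite figure.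

Barriers are counted from the reactant at its lowest located minimum; unless something else is named they are given in electronic energy, in the gas phase, at ωB97M-V/def2-TZVP//B3LYP-D3(BJ)/def2-SVP. The blind forecast that the Z-alkene path would have the lower barrier holds: the barrier in electronic energy above the reactant at its lowest located minimum at ωB97M-V/def2-TZVP//B3LYP-D3(BJ)/def2-SVP in the gas phase on the Z-alkene path, 23.0 kcal/mol, is lower than that on the E-alkene path, 30.3 kcal/mol. On the size of the gap, the blind forecast of 5.0 kcal/mol for the gap by which the Z-alkene path would lie below the other, both barriers taken in electronic energy above the reactant at its lowest located minimum at ωB97M-V/def2-TZVP//B3LYP-D3(BJ)/def2-SVP in the gas phase, came out 2.3 kcal/mol too small. The Z-alkene path is favoured over the E-alkene path, of the paths computed, and the barrier in electronic energy above the reactant at its lowest located minimum at ωB97M-V/def2-TZVP//B3LYP-D3(BJ)/def2-SVP in the gas phase of the E-alkene path lies 7.3 kcal/mol above that of the Z-alkene path.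

A sceptic has to ask next what the two saddle points look like, and where along the way each one stands. By bond order is meant the Wiberg bond order in the IAO basis, by charge the IAO charge, at B3LYP-D3(BJ)/def2-SVP. The E-alkene transition state is late, while the Z-alkene transition state is central.

Do the two ends of the breaking bond carry different charges? At the carbonyl carbon the calculation has 0.43 e on C7 at the E-alkene transition state and 0.41 e on C7 at the Z-alkene transition state. At the other end, the charge on C9 at the Z-alkene transition state, -0.28 e, and that at the E-alkene transition state, -0.29 e, are about the same.

What of the end points of the two paths? The reaction energy in electronic energy between the separate, relaxed molecules of the two sides at ωB97M-V/def2-TZVP//B3LYP-D3(BJ)/def2-SVP in the gas phase on the E-alkene path, -2.7 kcal/mol, is lower than that on the Z-alkene path, -1.4 kcal/mol.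

A final check asks how much the two barriers hang on the method. The barrier in electronic energy above the reactant at its lowest located minimum at B3LYP-D3(BJ)/def2-SVP in the gas phase on the Z-alkene path, 19.8 kcal/mol, is lower than that on the E-alkene path, 27.4 kcal/mol.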